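How high is the barrier for `C[C:9](=[S:1])[O:7][c:2]1ccc(-c2ccccn2)cc1>>C[C:9]([S:1][c:2]1ccc(-c2ccccn2)cc1)=[O:7]`, and how far does the number depend on the level of theory?

C2-S1 has to form and C2-O7 has to break. O7-C9 rises to a double bond and C9-S1 drops to a single bond, while C9 keeps its methyl group. The pyridine ring is drawn alike on both sides. As drawn, from left to right, this step is a 1,3 shift of an aryl group from oxygen to sulfur in O-aryl thiono compounds.

The saddle point and the minima on both sides were optimised at B3LYP-D3(BJ)/def2-SVP, and every other level here is a single point on those structures. Three questions stand open. How high is the saddle point above the reactant? What energy separates the two ends of the step? And what does each of the other levels give for these two quantities?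

Unless something else is named, barriers are counted from the reactant at its lowest located minimum and given in electronic energy, in the gas phase, at B3LYP-D3(BJ)/def2-SVP. On that footing, the calculation arrives at a barrier of 41.2 kcal/mol above the reactant at its lowest located minimum, in electronic energy at B3LYP-D3(BJ)/def2-SVP in the gas phase. The two ends of the step are separated by a reaction energy of -11.0 kcal/mol between the reactant and the product, each at its lowest located minimum, in electronic energy at B3LYP-D3(BJ)/def2-SVP in the gas phase.

Take first the two other levels that share the functional of the optimisation. The next single point yields a barrier of 40.8 kcal/mol above the reactant at its lowest located minimum, in electronic energy at B3LYP-D3(BJ)/6-31G(d)//B3LYP-D3(BJ)/def2-SVP in the gas phase. Its partner for the two ends of the step is a reaction energy of -10.4 kcal/mol between the reactant and the product, each at its lowest located minimum, in electronic energy at B3LYP-D3(BJ)/6-31G(d)//B3LYP-D3(BJ)/def2-SVP in the gas phase. Set beside the opening value, in electronic energy in the gas phase, the change from B3LYP-D3(BJ)/def2-SVP to B3LYP-D3(BJ)/6-31G(d)//B3LYP-D3(BJ)/def2-SVP moves the barrier, counted from the reactant at its lowest located minimum, by 0.4 kcal/mol: the two values count as about the same.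

The triple-zeta basis brings a barrier of 39.3 kcal/mol above the reactant at its lowest located minimum, in electronic energy at B3LYP-D3(BJ)/def2-TZVP//B3LYP-D3(BJ)/def2-SVP in the gas phase. For the ends of the step, it brings a reaction energy of -13.4 kcal/mol between the reactant and the product, each at its lowest located minimum, in electronic energy at B3LYP-D3(BJ)/def2-TZVP//B3LYP-D3(BJ)/def2-SVP in the gas phase. Here the shift is plain: in electronic energy in the gas phase, the change from B3LYP-D3(BJ)/def2-SVP to B3LYP-D3(BJ)/def2-TZVP//B3LYP-D3(BJ)/def2-SVP lowers the barrier, counted from the reactant at its lowest located minimum, by 1.9 kcal/mol.

Three levels with the other functional remain, taken one basis set after another. The first of them yields a barrier of 45.6 kcal/mol above the reactant at its lowest located minimum, in electronic energy at ωB97X-D/def2-SVP//B3LYP-D3(BJ)/def2-SVP in the gas phase. Beside it stands a reaction energy of -10.3 kcal/mol between the reactant and the product, each at its lowest located minimum, in electronic energy at ωB97X-D/def2-SVP//B3LYP-D3(BJ)/def2-SVP in the gas phase. Against the opening value, in electronic energy in the gas phase, the change from B3LYP-D3(BJ)/def2-SVP to ωB97X-D/def2-SVP//B3LYP-D3(BJ)/def2-SVP raises the barrier, counted from the reactant at its lowest located minimum, by 4.4 kcal/mol.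

The second gives the saddle point a barrier of 43.5 kcal/mol above the reactant at its lowest located minimum, in electronic energy at ωB97X-D/6-311+G(d,p)//B3LYP-D3(BJ)/def2-SVP in the gas phase. The ends of the step come out with a reaction energy of -12.1 kcal/mol between the reactant and the product, each at its lowest located minimum, in electronic energy at ωB97X-D/6-311+G(d,p)//B3LYP-D3(BJ)/def2-SVP in the gas phase. Once again beside the opening value, in electronic energy in the gas phase, the change from B3LYP-D3(BJ)/def2-SVP to ωB97X-D/6-311+G(d,p)//B3LYP-D3(BJ)/def2-SVP raises the barrier, counted from the reactant at its lowest located minimum, by 2.3 kcal/mol.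

The third brings a barrier of 43.7 kcal/mol above the reactant at its lowest located minimum, in electronic energy at ωB97X-D/def2-TZVP//B3LYP-D3(BJ)/def2-SVP in the gas phase. With it comes a reaction energy of -12.7 kcal/mol between the reactant and the product, each at its lowest located minimum, in electronic energy at ωB97X-D/def2-TZVP//B3LYP-D3(BJ)/def2-SVP in the gas phase. The last shift to read is this one: in electronic energy in the gas phase, the change from B3LYP-D3(BJ)/def2-SVP to ωB97X-D/def2-TZVP//B3LYP-D3(BJ)/def2-SVP raises the barrier, counted from the reactant at its lowest located minimum, by 2.5 kcal/mol.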